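We begin with the bonds, and we put the drawing on the board to read them: `c1(c(NS(=O)(=O)c2ccsc2C(N(C[CH:5]=[CH2:4])c2[c:3]c(C)cc(C)c2C(OC)=O)=O)onc1C)Cl>>c12N(C(=O)c3sccc3S(=O)(=O)Nc3onc(c3Cl)C)C[C@@H:5]([c:3]1c(cc(C)c2C(=O)OC)C)[CH2:4]`. C5-C3 forms. C4-C5 drops to a single bond. Nothing in the drawing breaks. The reaction is a five-membered ring closure by an aryl radical on an allyl group.

Now the neighbours of the reacting atoms. C3 is the ring carbon with the open valence, and it stands between a carbon bearing a methyl group and the carbon bearing the nitrogen. That nitrogen carries the allyl group and an amide carbonyl joined to the thiophene ring. The other ring neighbour of the nitrogen-bearing carbon carries the methyl ester. C5 is the inner alkene carbon, tied through one methylene group to the nitrogen, and C4 is the terminal methylene. In the product, C5 is bonded to C3 and the unpaired electron stands on C4.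

So we have questions for the board. How close are C3 and C5 at the saddle point, and how much has C4-C5 stretched there? What is the barrier? Where does the step finish?

The transition state has a C5-C3 distance of 2.33 Å in the transition state, with C4-C5 measuring 1.34 Å in the transition structure. For comparison we write up a C4-C5 distance of 1.32 Å in the path's first minimum and a C4-C5 distance of 1.48 Å at the path's product end. The new bond in the finished ring shows a C5-C3 length of 1.52 Å at the product end.

For the height we fix our terms: values are gas-phase electronic energy, measured from the minimum on the reactant side. The source of both geometries and energies is the neural network potential OrbMol v2. The calculation shows a barrier that comes to 3.2 kcal/mol. For the balance of the whole step, we write down a reaction energy of -33.5 kcal/mol from start to end of the path. The barrier is that of one initial conformer. The potential was trained to match ωB97M-V/def2-TZVPD.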